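`C[C@H:2]1[O:7][CH:5]=[C:9]1c1ccco1`

O7-C2 has to break, and it is the one ring bond that goes entirely. O7-C5 rises to a double bond, C9-C2 rises to a double bond, and C5-C9 drops to a single bond. Nothing new is joined: the atoms stay linked in one open chain, C2 to C9 to C5 to O7. The whole change reads `C[C@H:2]1[O:7][CH:5]=[C:9]1c1ccco1>>C/[CH:2]=[C:9](\c1ccco1)[CH:5]=[O:7]`.

The reactant, `C[C@H]1OC=C1c1ccco1`, is a four-membered ring of three carbons and one oxygen, with one carbon-carbon double bond inside the ring. With labels it is `C[C@H:2]1[O:7][CH:5]=[C:9]1c1ccco1`. Going round the ring, C2 is bonded to O7, O7 to C5, C5 to C9, and C9 to C2; the drawn double bond joins C5 and C9. C2 is the saturated carbon. It carries a methyl group and a hydrogen, and it is the one stereocentre of the molecule. C5 carries a hydrogen. C9 carries a furan ring, attached through the furan carbon next to the furan oxygen. O7 has no substituent.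

The product is `C/[CH:2]=[C:9](/[CH:5]=[O:7])c1ccco1`, an isomer of the reactant: no atom comes or goes. The four-membered ring is gone and the furan ring is untouched. The product is an aldehyde: C5 and O7 make up the carbonyl group, and C5 keeps its hydrogen. C9 is now the branch point, holding the aldehyde carbon C5 and the furan ring. C2 stands at the other end of the new carbon-carbon double bond, still with its methyl group and its hydrogen. As drawn, the methyl group and the aldehyde group lie on opposite sides of that double bond, and the methyl group and the furan ring lie on the same side. The stereocentre at C2 no longer exists in the product; the drawn geometry of the double bond takes its place.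

A card of this reaction's class is counted over 54 reactions that we have computed ourselves, each with a path that joins its two ends; each is, as drawn, a four-electron ring opening of a 2H-oxete; all of them are computed here along the path that forms the new stereogenic double bond in the (E) form, start from a 2H-oxete with two groups, one of them a methyl group, and have 10 to 16 non-hydrogen atoms in all. The level is ωB97M-V/def2-TZVP//B3LYP-D3(BJ)/def2-SVP in the gas phase, the energies are electronic, and a barrier counts from the minimum at the reactant end of the path. The card's barriers have a median of 24.9 kcal/mol; eight of ten lie between 18.9 kcal/mol and 26.8 kcal/mol. How far such an estimate carries, the members show: left out in turn and given the median of the others, they are missed by 2.8 kcal/mol on the mean; for 56% of them the estimate lies within two kcal/mol. Left out in its turn, this reaction is given 24.9 kcal/mol. Its calculated barrier is 25.8 kcal/mol. Among the card's barriers this one lies inside the span that holds eight of ten. The estimate missed by 0.9 kcal/mol, too low; that is smaller than the card's mean error of 2.8 kcal/mol. At the saddle point, for O7-C2 eight of ten of the card's reactions have 1.96 Å to 2.07 Å, the card estimates 1.98 Å, and the calculation gives 2.00 Å. The saddle point is central, judged by how far the bond changes have come.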